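In `FC(F)(F)[C:1]1=[N:3][C@@H:6](c2ccccc2Cl)[CH2:2]1>>FC(F)(F)[C:1](/[N:3]=[CH:6]\c1ccccc1Cl)=[CH2:2]`, C2-C6 is the bond that breaks, and no pair of atoms that stood apart in the reactant becomes joined. The reactant is a four-membered ring of three carbons and one nitrogen, with one carbon-nitrogen double bond inside the ring. The ring runs from C1 to N3, on to C6, on to C2 and back to C1. C1 is the doubly bonded carbon of the ring and carries the trifluoromethyl group. C6 is a stereocentre as drawn and bears one hydrogen and a phenyl ring whose carbon ortho to the point of attachment holds a chlorine. C2 is a methylene carbon with two hydrogens and no other group. Along the path, C2-C1 rises to a double bond, N3-C6 rises to a double bond, and C1-N3 drops to a single bond. The product is an open chain: C2 is now a terminal methylene end, and C6, with three neighbours, is a stereocentre no more. For this reaction's class there is a card (the numbers of one class's reactions, counted together), made from 40 reactions that we computed ourselves; as drawn, each is a four-electron ring opening of a 1-azetine; these reactions all start from a 1-azetine with a trifluoromethyl group at position 2 and a group at position 4; the card takes, of each reaction, the path that forms the new carbon-nitrogen double bond in the (Z) form. The setting: electronic energy, ωB97M-V/def2-TZVP//B3LYP-D3(BJ)/def2-SVP, the gas phase; a barrier is measured from the minimum at the reactant end of the path. The card's median barrier is 39.2 kcal/mol, and eight of ten of its barriers lie between 36.0 kcal/mol and 41.2 kcal/mol. With each member left out in turn, the median of the others misses its barrier by 1.6 kcal/mol on the mean and comes within two kcal/mol for 72% of them. For this reaction the estimate, the median of the other members, is 39.2 kcal/mol. This reaction's own calculation finds a barrier of 39.7 kcal/mol. The range of eight in ten of the card's barriers has this one inside it. The estimate stands 0.5 kcal/mol too low, which is smaller than the 1.6 kcal/mol that the card errs by on the mean. At the saddle point, C2-C6: between 2.13 Å and 2.16 Å in eight of ten of the card's reactions, 2.15 Å by the card's estimate, 2.15 Å in the calculation.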